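I start with what is drawn. One partner is `C/[CH:8]=[CH:5]\N`. Its double bond joins C8 and C5. C8 carries a methyl group and C5 carries an amino group. The other partner is `C[NH:3][CH:9]=O`. Here N3 bears a methyl group and is bonded to C9, the formyl carbon with its oxygen. The product is `C[C@H:8]([C@H:5](N)[CH:9]=O)[NH:3]C`.

Now the bonds. C9-C5 forms. N3-C8 forms. N3-C9 breaks. C5-C8 drops to a single bond. So the formyl group ends on the carbon with the amino group, and the methylamino group ends on the carbon with the methyl group. The reacting atoms at the transition state are N3, C9, C5 and C8, a ring of four atoms.

What would one expect from the structures alone? The forecaster reasoned that a four-membered array of this kind should have no easy way through. It reasoned that the amino group would push electron density toward C8, so that C8 should be the nucleophilic carbon. The forecaster thought that N3 would make a poor partner for C8 and that the electrophilic C9 would be mismatched with C5. It therefore expected a very high barrier. On the course of events, the forecaster expected the N3-C8 contact to develop early alongside C9-C5. It expected N3-C9 to stretch and to give way only once the new framework was in place. From that the forecaster inferred that the transition state would be late, and that the path would run in two stages.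

Now I walk the path. I need conventions before I go on. On energies: unless something else is named, an energy here is an electronic energy at B3LYP-D3(BJ)/def2-SVP in the gas phase, and a barrier is counted from the complex of the two partners. On bonds: by bond order is meant the Wiberg bond order in the IAO basis.

I look near the start of the stretch, at the two open contacts and the amide bond. In the calculation, 2% into the stretch of the path in which the bonds change, the electronic energy at B3LYP-D3(BJ)/def2-SVP in the gas phase stands at 30.3 kcal/mol above the complex of the two partners; C9-C5 is 2.40 Å long (bond order 0.05), N3-C8 is 2.51 Å long (0.01), N3-C9 is 1.39 Å long (1.14).

Next I go to the top of the profile and look at the same three bonds. There, 35% into that stretch the energy stands at 61.2 kcal/mol; C9-C5 is 1.87 Å long (bond order 0.52), N3-C8 is 2.09 Å long (0.36), N3-C9 is 1.54 Å long (0.84).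

That is the saddle point, and the climb comes out as a barrier of 61.2 kcal/mol in electronic energy above the complex of the two partners at B3LYP-D3(BJ)/def2-SVP in the gas phase. A second level on the same geometry gives a barrier of 61.3 kcal/mol in electronic energy above the complex of the two partners at ωB97M-V/def2-TZVP//B3LYP-D3(BJ)/def2-SVP in the gas phase.

How does the height compare with what was said beforehand? The blind forecast of 55.0 kcal/mol for the barrier in electronic energy above the complex of the two partners at B3LYP-D3(BJ)/def2-SVP in the gas phase lies 6.2 kcal/mol under the calculated value.

Where does the saddle point sit among the bond changes? On its position, the blind forecast that the transition state would be late does not hold: judged by how far the bond changes have come, the transition state is central.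

Do the bonds go one after the other? For the new carbon-carbon bond and the amide bond the computed path is clear: along the path C9-C5 changes before N3-C9.

For the pair of bonds at nitrogen I take only what is settled. The blind forecast that N3-C8 would change before N3-C9 along the path has the numbers leaning its way: the bond orders at the saddle point put N3-C8 ahead, though the lead is not wide enough on every measure for a firm call.

What remains is the shape of the path as a whole: the forecast that the path would run in two stages does not hold: along the path the bonds change in one stage.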